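`O=C1CC[N+:6](=[CH2:7])[N-:9]1.COC[C:3]#[CH:5]>>COC[C:3]1=[CH:5][CH2:7][N:6]2CCC(=O)[N:9]21`

`O=C1CC[N+:6](=[CH2:7])[N-:9]1.CS[C:3]#[CH:5]>>CS[C:3]1=[CH:5][CH2:7][N:6]2CCC(=O)[N:9]21`

The two reactions shown share their class: either one, taken from left to right as drawn, is a 1,3-dipolar cycloaddition of an azomethine imine to an alkyne.

The single change between the two reactions lies in the group on C3: the methoxymethyl member has a methoxymethyl group there, the methylthio member a methylthio group. On the left-hand side of each stand two molecules. One is an azomethine imine built on a five-membered ring, which holds N6 and N9 as neighbours and a carbonyl carbon bonded to N9; N6 bears a positive charge and a double bond to the methylene carbon C7, and N9 bears a negative charge. The other is a terminal alkyne, with C3 triply bonded to C5. On the right-hand side of each stands one neutral bicyclic molecule. It has two new bonds, C7-C5 and N9-C3, and these close a further five-membered ring of C3, C5, C7, N6 and N9, which shares the N6-N9 bond with the original ring. C7-N6 drops to a single bond, and C5-C3 is double on the right-hand side, triple on the left-hand side. No pair of atoms bonded on the left-hand side is parted on the right-hand side. The varied group sits on C3, an atom whose bonds change, on both sides: the methoxymethyl group is attached through its methylene carbon, which stands between its oxygen and C3, and the methylthio group through its sulfur, bonded directly to C3.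

Only the medium changes; the reaction energies stay electronic and at B3LYP-D3(BJ)/def2-SVP; a difference of 1.0 kcal/mol or less is too close to call; above that, the lower reaction energy is the more negative or less positive one; reactants and products keep their gas-phase structures, and the solvent model is applied to these in a single-point calculation; both reaction energies are defined alike: the difference between the separate, relaxed molecules of the two sides, with the left-hand side subtracted.

The methoxymethyl member has a reaction energy of -63.4 kcal/mol in the gas phase, the methylthio member one of -61.7 kcal/mol; the methoxymethyl member's reaction energy is the lower of the two, by 1.7 kcal/mol.

The reaction energies in a conductor-like polarizable continuum model of toluene are -58.4 kcal/mol (the methoxymethyl member) and -56.7 kcal/mol (the methylthio member); the difference comes to 1.7 kcal/mol, and the lower value belongs to the methoxymethyl member.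

On paper, the methylthio member's reaction forwards and the methoxymethyl member's backwards add up to an exchange, whose energy is the methylthio member's reaction energy less the methoxymethyl member's.

As the medium changes, the methoxymethyl member's reaction energy shifts by +5.0 kcal/mol, the methylthio member's by +5.0 kcal/mol: the difference stays at +1.7 kcal/mol, the same to the tenth.

The count for this class covers 263 pairs built from 257 reactions: a reaction energy shifts by 3.1 kcal/mol in the median, a difference by 0.3 kcal/mol (sizes only); eight in ten differences change by 0.7 kcal/mol at most; 197 pairs can be ranked in the gas phase, and in the conductor-like model of toluene the ranking is unchanged in 191, reversed in none and lost, as too close, in 6; the pairs counted for the class include this pair.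

In the case of one more pair from this class, carry the difference in the gas phase over unchanged; eight times out of ten the difference in the conductor-like model of toluene lies within 0.7 kcal/mol of that; in 191 of the 197 ranked pairs the lower member stays the same; a difference changes by 0.3 kcal/mol in the median, a reaction energy on its own shifts by 3.1 kcal/mol: at least twice as much; whether the continuum model is right in itself, these counts do not say.

The rule holds exactly here: the difference is the same to the tenth at both settings; in the gas phase as in the conductor-like model of toluene, the lower reaction energy belongs to the methoxymethyl member.

How often such an estimate holds was counted on some computed cases of the class; for further cases it may hold less often.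

With the geometries unchanged, a better level, ωB97M-V/def2-TZVP, gives gas-phase reaction energies of -60.5 kcal/mol for the methoxymethyl member and -58.8 kcal/mol for the methylthio member.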